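As drawn, the reactant `O=[N+]([O-])[C@H:2]([CH2:7][CH:1]=[CH2:3])[CH:8]=[CH2:9]` carries its nitro group on C2, a carbon that also bears one hydrogen, the vinyl group C8=C9 and the methylene C7. C7 leads on to the second vinyl group, C1=C3. Two terminal alkenes are thus linked through the C7-C2 single bond, and the six carbons C3, C1, C7, C2, C8 and C9 make up a chain whose two ends, C3 and C9, are both unsubstituted methylene carbons. In the product `O=[N+]([O-])/[CH:2]=[CH:8]/[CH2:9][CH2:3][CH:1]=[CH2:7]` the nitro group still sits on C2, which has become an alkene carbon.

Comparing the two structures gives the bond changes. C3-C9 forms and C7-C2 breaks. C1-C7 rises to a double bond, as does C2-C8. C3-C1 drops to a single bond, and C8-C9 does the same. At the saddle point the reacting atoms form a ring of six atoms in a chair shape.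

How high does this saddle point lie, and from which minimum is the height counted? A convention has to be fixed at this point: the level is ωB97M-V/def2-TZVP//B3LYP-D3(BJ)/def2-SVP in the gas phase and the energies are given in electronic energy, unless something else is named; a barrier is counted from the reactant at its lowest located minimum. Under that convention the rearrangement has a barrier of 37.7 kcal/mol in electronic energy above the reactant at its lowest located minimum at ωB97M-V/def2-TZVP//B3LYP-D3(BJ)/def2-SVP in the gas phase.

The lowest minimum of the flexible reactant is one possible starting point. Another is the minimum in which the path from the saddle point ends on the reactant side, and counting from there, the calculation finds a barrier of 36.8 kcal/mol in electronic energy above the minimum at the reactant end of the path at ωB97M-V/def2-TZVP//B3LYP-D3(BJ)/def2-SVP in the gas phase.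

What do other levels give on the same geometries? Set side by side, the barrier in electronic energy above the reactant at its lowest located minimum in the gas phase, always with the saddle point and the minima on both sides as optimised at B3LYP-D3(BJ)/def2-SVP, comes to 30.6 kcal/mol at B3LYP-D3(BJ)/def2-SVP, 31.9 kcal/mol at B3LYP/6-31G(d), 32.2 kcal/mol at PBE0-D3(BJ)/def2-SVP and 37.7 kcal/mol at ωB97M-V/def2-TZVP. Two of these values can also be put as shifts against the level of the geometry itself. For the first of them, in electronic energy in the gas phase, the change from B3LYP-D3(BJ)/def2-SVP to B3LYP/6-31G(d)//B3LYP-D3(BJ)/def2-SVP raises the barrier, counted from the reactant at its lowest located minimum, by 1.3 kcal/mol. For the second, in electronic energy in the gas phase, the change from B3LYP-D3(BJ)/def2-SVP to PBE0-D3(BJ)/def2-SVP//B3LYP-D3(BJ)/def2-SVP raises the barrier, counted from the reactant at its lowest located minimum, by 1.6 kcal/mol.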